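The bonds to be made in `CCC=[C:9]=[O:2].C[C:3](C)=[C:4]=O>>CC/C=[C:9]1\[O:2][C:4](=O)[C:3]1(C)C` are C3-C9 and C4-O2. As drawn, from left to right, this step is a [2+2] cycloaddition of two ketenes to a 4-alkylidene beta-lactone (the diketene type). On the left stand two separate ketenes. One, `CCC=[C:9]=[O:2]`, is ethylketene: C9 is its central carbon, doubly bonded to O2 and also doubly bonded to a carbon that bears one hydrogen and the ethyl group. The other, `C[C:3](C)=[C:4]=O`, is dimethylketene: C3 carries the two methyl groups and is doubly bonded to C4, the central carbon, whose own oxygen has no label. On the right stands a single molecule, `CC/C=[C:9]1\[O:2][C:4](=O)[C:3]1(C)C`, which contains a four-membered ring. The new C3-C9 bond joins the methyl-bearing carbon of dimethylketene to the central carbon of ethylketene. The new C4-O2 bond joins the central carbon of dimethylketene to the oxygen of ethylketene. No bond is gone outright on the product side. C3-C4 drops to a single bond. C9-O2 drops to a single bond. C4 is a lactone carbonyl carbon, doubly bonded to its unlabelled oxygen. C3 bears no hydrogen. C9 carries the exocyclic double bond, and the drawing places the ethyl group and O2 on the same side of it. Each reaction energy is taken between the separate, relaxed molecules of the two sides; both levels are run on one set of geometries, from B3LYP-D3(BJ)/def2-SVP; the energies are electronic, in the gas phase. This step's reaction energy is -33.5 kcal/mol at B3LYP-D3(BJ)/def2-SVP and -27.1 kcal/mol at B3LYP-D3(BJ)/def2-TZVP; that is a shift of +6.4 kcal/mol. Within the class, over 134 counted steps, the median shift is +6.4 kcal/mol and eight of ten fall between +5.9 kcal/mol and +7.2 kcal/mol; this step is among those counted and lies inside that span. For a further step of this class, add 6.4 kcal/mol to its reaction energy at B3LYP-D3(BJ)/def2-SVP to estimate the one at B3LYP-D3(BJ)/def2-TZVP, with a margin of 0.8 kcal/mol, as far as that span reaches from the median; the margin is on the shift between the two levels alone, not on how accurate either level is. On this step -33.5 kcal/mol plus 6.4 kcal/mol gives -27.1 kcal/mol, which is the value computed at B3LYP-D3(BJ)/def2-TZVP to the tenth. B3LYP-D3(BJ)/def2-TZVP puts this step's reaction energy too high: on the same geometries ωB97M-V/def2-TZVP gives -34.6 kcal/mol.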